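I begin with what the forecaster could see: the structures, the bonds that change, the level and the medium. It could see no number of the calculation. The reaction as drawn is `CC[C@:9]1(CC#N)[CH2:2][C:1](=O)[O:6]1>>CC[C:9](CC#N)=[O:6].O=[C:1]=[CH2:2]`.

As drawn, from left to right, this step is a [2+2] cycloreversion of a beta-lactone to a ketene and a carbonyl compound.

I read the ring first. It has four atoms: C9, C2, C1 and O6. C2 is a methylene carbon between C9 and C1. O6 links C1 back to C9. C9 carries an ethyl group and a cyanomethyl group. C1 carries the carbonyl oxygen, and that bond stands on no list of changes. Four bonds change, and all four are ring bonds. C2-C9 breaks. O6-C1 breaks. C2-C1 rises to a double bond. C9-O6 rises to a double bond. So one ring gives two molecules. C9 and O6 end up in `CCC(=O)CC#N`, and C1 and C2 leave as `C=C=O`.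

Now the forecaster's reasoning. The forecaster reasoned that the two alkyl groups on C9 should stabilize cationic character there. It thought the cyano group should temper that help. From this the forecaster inferred a figure for the barrier. The forecaster reasoned that the step should cost energy overall. It expected the saddle point to lie late for that reason. The forecaster thought O6-C1 should be the more polarized of the two breaking bonds and mistook it for the weaker, though in the lactone this acyl-oxygen bond is the stronger of the two. It expected that bond to stretch strongly. It expected C2-C9 to stretch only moderately.

Three questions stand open for me: how high the climb is, how long the two breaking bonds get, and where the saddle point lies. I turn to the calculation now.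

What follows is electronic energy at ωB97M-V/def2-TZVP on geometries from B3LYP-D3(BJ)/def2-SVP in the gas phase wherever nothing else is named, with each barrier counted from the minimum at the reactant end of the path.

I take the climb at once. The calculation gives a 57.1 kcal/mol barrier in electronic energy above the minimum at the reactant end of the path at ωB97M-V/def2-TZVP//B3LYP-D3(BJ)/def2-SVP in the gas phase. The blind forecast of 45.0 kcal/mol for the barrier in electronic energy above the minimum at the reactant end of the path at ωB97M-V/def2-TZVP//B3LYP-D3(BJ)/def2-SVP in the gas phase came out 12.1 kcal/mol too low.

Next comes a reaction energy of 26.8 kcal/mol in electronic energy between the minima at the two ends of the path at ωB97M-V/def2-TZVP//B3LYP-D3(BJ)/def2-SVP in the gas phase.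

Now the ring, one bond at a time. The path starts from a C2-C9 distance of 1.54 Å at the reactant end of the path and reaches a C2-C9 distance of 2.23 Å at the transition state. The forecast of 1.92 Å for C2-C9 came out 0.31 Å too short.

The second breaking bond is my next stop. Here the optimised structures give an O6-C1 distance of 1.37 Å at the reactant end of the path, then an O6-C1 distance of 1.81 Å at the transition state. The forecast of 2.05 Å for O6-C1 came out 0.24 Å too long.

That leaves the bonding itself. Bond orders are Wiberg bond orders in the IAO basis and charges are IAO charges, at B3LYP-D3(BJ)/def2-SVP.

The two breaking bonds show C2-C9 with a bond order of 0.35 at the transition state and O6-C1 with a bond order of 0.42. The other two ring bonds carry C2-C1 with a bond order of 1.37 and C9-O6 with a bond order of 1.36. The bond order of O6-C1 at the transition state, 0.42, is larger than that of C2-C9, 0.35.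

I put these on a common scale. C2-C9 stands at 64% of its change in bond order at the transition state, and O6-C1 stands at 60% of its change in bond order. At the transition state, C2-C9 and O6-C1 are about equally far along. On average the two breaking bonds stand at 62% of their change in bond order at the transition state. The path runs in one stage.

The blind forecast that the transition state would be late holds: the saddle point is late.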